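Groups at the reacting atoms, as drawn in `[CH2:5]=[O+:4][O-:7].CC(=O)O[CH:8]=[CH2:9]>>CC(=O)O[C@@H:8]1[CH2:5][O:4][O:7][CH2:9]1`: C8 carries one hydrogen and the acetoxy group, bonded through its ester oxygen, and C9 is a plain methylene end. C5 is a methylene end as well, double-bonded to O4, which bears the positive formal charge, with the negative formal charge on O7. The step drawn here, read from left to right, is a 1,3-dipolar cycloaddition of a carbonyl oxide to an alkene. On the left stand two molecules, the carbonyl oxide `[CH2:5]=[O+:4][O-:7]` and the alkene `[CH2:9]=[CH:8]OC(C)=O`, which is vinyl acetate. On the right stands one molecule, `CC(=O)O[CH:8]1[CH2:5][O:4][O:7][CH2:9]1`, a saturated five-membered ring with two neighbouring oxygens and an acetoxy group on one ring carbon. C5-C8 and O7-C9 are the new bonds on the product side. C5-O4 drops to a single bond. C8-C9 drops to a single bond. O4 and O7 carry no formal charge in the product. C8 is drawn with a stereo mark, but it is not a stereocentre, as only the atom labels tell its two ring branches apart. Both levels are run on one set of geometries, from B3LYP-D3(BJ)/def2-SVP; reaction energies are differences between the separate, relaxed molecules of the two sides; electronic energies in the gas phase are used throughout. At B3LYP-D3(BJ)/def2-SVP this step's reaction energy is -66.4 kcal/mol; at ωB97M-V/def2-TZVP it is -70.9 kcal/mol; that is a shift of -4.5 kcal/mol. Among the 241 steps counted for this class, the median shift is -4.2 kcal/mol and eight of ten fall between -5.1 kcal/mol and -3.0 kcal/mol; among those counted, this step lies inside that span. On a further step of the class, take 4.2 kcal/mol off the value at B3LYP-D3(BJ)/def2-SVP, and the result estimates its reaction energy at ωB97M-V/def2-TZVP, allowing 1.2 kcal/mol, that span's farthest reach from its median; the margin tells how well the one level can stand in for the other in this class, not how accurate either is. Worked on this step, -66.4 kcal/mol less 4.2 kcal/mol makes -70.6 kcal/mol, against -70.9 kcal/mol at ωB97M-V/def2-TZVP; the difference, 0.3 kcal/mol, is inside the margin.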